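The bonds to be made and broken are named by the atom labels of the reaction `Cl/[CH:4]=[CH:2]/COC/[CH:8]=[CH:1]/[CH:3]=[CH2:7]>>Cl[C@H:4]1[CH2:7][CH:3]=[CH:1][C@H:8]2COC[C@@H:2]21`. As drawn, from left to right, this step is an intramolecular Diels-Alder reaction. Two new carbon-carbon single bonds form, C7-C4 and C8-C2. No atom leaves and no bond is severed; the other changes are changes of bond order among the same carbons. C4-C2 drops to a single bond, C7-C3 drops to a single bond, C1-C8 drops to a single bond, and C3-C1 rises to a double bond.

The reactant is one open-chain molecule with three carbon-carbon double bonds, one ether oxygen and one chlorine. Four of its carbons make up a conjugated diene: C8 is doubly bonded to C1, C1 is singly bonded to C3, and C3 is doubly bonded to C7. C7 is a terminal methylene carbon with two hydrogens, while C1 and C3 each bear one hydrogen. C8 bears one hydrogen and a methylene group of the chain. The third double bond lies between C4 and C2. C4 bears the chlorine and one hydrogen; C2 bears one hydrogen and the other methylene group of the chain. These two methylene groups are joined through the oxygen, and this three-atom link connects C2 to C8.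

New in the product are two rings. One is a six-membered carbon ring whose remaining double bond lies between C3 and C1. The other is a five-membered ring holding the oxygen and both methylene groups, fused to the carbon ring at the new C8-C2 bond. C4 now bears the chlorine, one hydrogen and two ring carbons. C4, C8 and C2 are drawn as stereocentres.

In this class one molecule passes through the saddle point; level, geometries and harmonic frequencies: B3LYP-D3(BJ)/def2-SVP; an ideal gas, 298.15 K, 1 atm; barriers count from the reactant at its lowest located minimum. Added here are the changes in zero-point energy and thermal enthalpy and the entropy term, which is minus the temperature times the change in entropy. This reaction's barrier: 25.7 kcal/mol in electronic energy, 29.1 kcal/mol in free energy; the correction is +3.4 kcal/mol. The entropy term alone comes to +4.1 kcal/mol: a single molecule keeps its translation and nearly all its rotation on the way to the saddle point. 338 reactions of the class are counted: their median correction is +4.1 kcal/mol, and four of five run from +2.8 kcal/mol to +5.1 kcal/mol; here it lies inside that range. A margin of 1.3 kcal/mol around the electronic barrier plus 4.1 kcal/mol took in at least four in five of these reactions: keep it for a further reaction. For this reaction the sum is 29.8 kcal/mol, the computed barrier 29.1 kcal/mol: a gap of 0.7 kcal/mol, inside the margin.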